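In `C[C:4]1=[CH:3][NH:7][C:8](=O)C1>>[H]/[N:7]=[CH:3]/[C@@:4]1(C)C[C:8]1=O`, C4-C8 has to be made and N7-C8 has to be broken. A carbon-carbon bond forms, a carbon-nitrogen bond breaks, a carbon-nitrogen single bond becomes a double bond and a carbon-carbon double bond becomes a single bond: this pattern the step shares with the other members of its class, steps that start from one molecule, all from two public data sets, all recomputed at one level. The sorting looks at the changing bonds and at which of them share an atom, at nothing beyond in the molecule; the members hold up to 10 non-hydrogen atoms. The reactant is a five-membered cyclic amide. Its ring links N7 to the carbonyl carbon C8, C8 to an unlabelled methylene carbon, that carbon to C4, C4 to C3 and C3 back to N7. C4 carries a methyl group and is joined by a double bond to C3, which carries one hydrogen. N7 also carries one hydrogen. The amide bond N7-C8 breaks, which opens the five-membered ring, and C4-C8 forms across it. C3-N7 rises to a double bond, and C4-C3 drops to a single bond. At the saddle point, the reacting atoms C3, C4, C8 and N7 form a ring of four atoms. The product is a cyclopropanone whose new three-membered ring consists of C4, C8 and the methylene carbon. C4 is now a stereocentre bonded to four carbon atoms: those of the methyl group and the methylene group, C8 and C3. C3 and N7 now form an imine side chain on C4, with N7 at its end.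

Measured from the minimum at the reactant end of the path, the two barriers share one level, B3LYP-D3(BJ)/def2-SVP in the gas phase, which also gave geometries and harmonic frequencies; in this class one molecule passes through the saddle point. The energy that vibrations keep at absolute zero, the zero-point energy, differs between starting point and saddle point: that difference is added to the electronic barrier. This step's barrier is 72.6 kcal/mol in electronic energy and 69.8 kcal/mol with zero-point energy: a correction of -2.8 kcal/mol. Counted over 194 of the class's steps, the correction has a median of -2.3 kcal/mol; the middle four fifths reach from -3.1 kcal/mol to -1.6 kcal/mol; the step told here lies inside that range. Taking 2.3 kcal/mol off the electronic barrier of each of these steps gave the one with zero-point energy to within 0.8 kcal/mol in at least four cases in five: the margin to keep. What the median correction gives here, 70.3 kcal/mol, misses the computed 69.8 kcal/mol by 0.5 kcal/mol: inside the margin.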